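`COC(OC)[S@@:8](=[O:3])[S:5][CH3:6]`

Question: in this step, which bonds change, and between which named atoms? The sulfur S8 bears a dimethoxymethyl group, a double bond to the oxygen O3 and a single bond to the sulfur S5, and S5 bears the methyl group of C6: `COC(OC)[S@@:8](=[O:3])[S:5][CH3:6]>>COC(OC)[S:8][OH:3].[S:5]=[CH2:6]`. As drawn, from left to right, this step is a syn elimination of a thiosulfinate over five centres, giving a thiocarbonyl compound and a sulfenic acid. The reactant is `COC(OC)[S@@:8](=[O:3])[S:5][CH3:6]`, and H6 is one of the three hydrogens on C6. H6 passes from C6 to O3: the C6-H6 bond breaks and the O3-H6 bond forms. The S5-S8 bond breaks in the same step. C6-S5 rises to a double bond, which gives `[CH2:6]=[S:5]`. S8-O3 drops to a single bond, which gives `COC(OC)[S:8][OH:3]`. At the saddle point the reacting atoms H6, C6, S5, S8 and O3 form a ring of five atoms. S8 is drawn as a stereocentre in the reactant, and in the sulfenic acid it has two neighbours. A barrier is counted from the reactant at its lowest located minimum; no structure was relaxed in a solvent model: each such model acts on the gas-phase geometries as they are; every barrier here is an electronic energy at B3LYP-D3(BJ)/def2-SVP. This step has a barrier of 17.1 kcal/mol in the gas phase and one of 18.6 kcal/mol in a conductor-like polarizable continuum model of acetonitrile; the shift with the change of medium is +1.5 kcal/mol. With 89 steps of this class counted, the median shift of the barrier is +0.9 kcal/mol; eight of ten lie between +0.1 kcal/mol and +1.5 kcal/mol; this step is one of the counted; it lies at the upper edge of that span. As for a further step of this class, the barrier in the gas phase plus 0.9 kcal/mol serves as the estimate of the one in the conductor-like model of acetonitrile, the margin being 0.8 kcal/mol, the farthest that the span runs from its median; the margin is on the shift alone, not on how true the continuum model is; the margin of this class is larger than half of its median shift (0.8 kcal/mol against 0.9 kcal/mol): in eight of ten counted steps the barrier shifts the same way, by +0.1 kcal/mol at one end and +1.5 kcal/mol at the other. This step's barrier by the rule is 17.1 kcal/mol plus 0.9 kcal/mol, which is 18.0 kcal/mol; the barrier computed in the conductor-like model of acetonitrile is 18.6 kcal/mol, and that leaves 0.6 kcal/mol, inside the margin; the barrier in the gas phase, left as it is, lies 1.5 kcal/mol from the value computed in the conductor-like model of acetonitrile. A basis as small as def2-SVP describes oxidised sulfur poorly. With the geometries unchanged, a better level, ωB97M-V/def2-TZVP, gives this step a gas-phase barrier of 28.3 kcal/mol.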